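The groups on the reacting atoms stand in the drawing: `CS[C:9](=[S:3])[O:5][C@@H:4](C(N)=O)[CH3:8]>>CS[C:9]([SH:3])=[O:5].NC(=O)[CH:4]=[CH2:8]`. As drawn, from left to right, this step is a Chugaev elimination. The left side is one molecule, `CS[C:9](=[S:3])[O:5][C@H:4]([CH3:8])C(N)=O`. Its C4 is a stereocentre that carries one hydrogen, an amide group, the methyl carbon C8 and the oxygen O5. O5 ties C4 to C9, and C9 bears a doubly bonded sulfur, S3, and a methylsulfanyl group. One of the three hydrogens on C8 is named H8, and it is the one that moves. The right side is two separate molecules. One of them, `CS[C:9](=[O:5])[SH:3]`, holds C9 with O5, S3 and the methylsulfanyl group around it. The other, `[CH2:8]=[CH:4]C(N)=O`, holds C4 and C8, with the amide group on C4 and C8 as a methylene end. H8 passes from C8 to S3: H8-S3 is the new bond on the product side, and H8-C8 is gone. C4-O5 is gone as well, which leaves O5 attached to C9 alone. C4 now has one hydrogen, the amide group and C8 as its neighbours. C8-C4 rises to a double bond, O5-C9 rises to a double bond, and C9-S3 drops to a single bond. All energies are electronic energies in the gas phase; the two levels differ in how the energy is computed, not in the structures: the geometries are those of B3LYP-D3(BJ)/def2-SVP; each reaction energy is taken between the separate, relaxed molecules of the two sides. This step's reaction energy reads 17.0 kcal/mol at B3LYP-D3(BJ)/def2-SVP and 11.0 kcal/mol at B3LYP-D3(BJ)/def2-TZVP: a shift of -6.0 kcal/mol. For this class (148 counted steps), shifts run from -7.3 kcal/mol to -5.0 kcal/mol in eight cases of ten, with a median of -5.9 kcal/mol; this step, one of those counted, lies inside that span. On a further step of the class, the reaction energy at B3LYP-D3(BJ)/def2-TZVP is estimated as the one at B3LYP-D3(BJ)/def2-SVP less 5.9 kcal/mol, allowing 1.4 kcal/mol, that span's farthest reach from its median; the margin is on the shift between the two levels alone, not on how accurate either level is. For this step the rule yields 17.0 kcal/mol less 5.9 kcal/mol, that is 11.1 kcal/mol; the calculation at B3LYP-D3(BJ)/def2-TZVP has 11.0 kcal/mol, 0.1 kcal/mol away, inside the margin.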